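What has to happen to the bonds in `C=[C:7](C)[C@H:5](C)[CH2:9][NH:8]N>>C[CH:5]=[CH2:9].C=[C:7](C)[NH:8]N`?

In this step, as in every member of its class, a carbon-nitrogen bond forms, a carbon-carbon bond breaks, a carbon-nitrogen bond breaks and a carbon-carbon single bond becomes a double bond; the members are steps that start from one molecule, all from two public data sets and recomputed here. The sorting looks at the changing bonds and at which of them share an atom, at nothing beyond in the molecule; the members hold up to 10 non-hydrogen atoms.

N8-C7 has to form, C5-C7 and C9-N8 have to break, and C5-C9 rises to a double bond. The reactant is a hydrazine, and N8 is its substituted nitrogen, carrying one hydrogen and the terminal amino group. The third bond at N8 runs to C9, a methylene carbon. C9 is joined to C5, a stereocentre that bears one hydrogen and a methyl group. C5 is also joined to C7, an alkene carbon that carries a methyl group and is double-bonded to a terminal methylene carbon. In the reactant, the labelled atoms make an open chain running C7, C5, C9, N8. At the saddle point, the reacting atoms form a ring of four atoms. Two molecules come out of the step. One is propene, where the new double bond joins C5 and C9; C5 now bears a methyl group and one hydrogen, and C9 bears two hydrogens. The other is a new hydrazine, where C7 now bears N8 in place of C5, and N8 bears C7 in place of C9.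

Electronic energies in the gas phase, barriers from the minimum at the reactant end of the path; both levels on geometries from B3LYP-D3(BJ)/def2-SVP. Between B3LYP/def2-SVP and B3LYP-D3(BJ)/def2-SVP this step's barrier moves by -1.4 kcal/mol: from 77.0 kcal/mol to 75.6 kcal/mol. In its class, 419 steps computed alike, the same change comes to -0.5 kcal/mol in the median and to between -1.5 kcal/mol and +0.1 kcal/mol in eight of ten: this step lies inside that span. The class's median move is small, -0.5 kcal/mol, so it is the allowance that counts; take the barrier at B3LYP/def2-SVP of a next step computed alike and add the median of its class; the barrier at B3LYP-D3(BJ)/def2-SVP should lie within 1.0 kcal/mol of that: it held in eight of ten or more of these steps. Left as it stands, this step's 77.0 kcal/mol at B3LYP/def2-SVP lies 1.4 kcal/mol from its barrier at B3LYP-D3(BJ)/def2-SVP; once the median is added the distance is 0.9 kcal/mol (the sum: 76.5 kcal/mol): within the allowance. This step is one of the 419 steps counted.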